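Read the drawing of `C[NH:6][C:8]#N.C[C:5](C)=[CH:4]N>>C[C:5](C)([C:8]#N)[CH:4](N)[NH:6]C` from the groups at the reacting atoms: N6 bears a methyl group and a hydrogen and is joined to C8, the carbon of a cyano group; C5 bears two methyl groups; C4 bears an amino group and a hydrogen. What changes in this step is this: a carbon-carbon bond forms, a carbon-nitrogen bond forms, a carbon-nitrogen bond breaks and a carbon-carbon double bond becomes a single bond; the class of this step holds steps that start from two molecules, taken from a public data set and computed anew, that share one pattern of such changes with it. Membership goes by the changing bonds and by which of them share an atom, not by what else the molecules bear; the largest member has 10 non-hydrogen atoms. One molecule is methylcyanamide, with four non-hydrogen atoms and its cyano group on N6. The other is an enamine with five non-hydrogen atoms, its double bond between C4 and C5 and its amino group on C4. The cyano group leaves N6 for C5: N6-C8 breaks and C8-C5 forms. N6 takes C4 as its new carbon neighbour, and N6-C4 forms in the same step. C5-C4 drops to a single bond. The reacting atoms N6, C8, C5 and C4 form a ring of four atoms at the saddle point. In the product, C5 bears the cyano group beside its two methyl groups, and C4 bears N6 with its methyl group beside the amino group, which puts two nitrogens on one carbon. Both barriers are electronic energies in the gas phase, counted from the separated molecules, on geometries from B3LYP-D3(BJ)/def2-SVP. This step's barrier reads 45.2 kcal/mol at B3LYP/def2-SVP and 37.2 kcal/mol at B3LYP-D3(BJ)/def2-SVP, a move by -8.0 kcal/mol. The class's own record, 217 steps computed alike: a median move of -7.1 kcal/mol, eight of ten from -9.3 kcal/mol to -5.9 kcal/mol: this step lies inside that span. For a next step of this class computed alike, add the class's median to its barrier at B3LYP/def2-SVP and allow 2.2 kcal/mol either way for the barrier at B3LYP-D3(BJ)/def2-SVP: of the steps counted, eight of ten or more bear that out. This step's own barriers, 45.2 kcal/mol at B3LYP/def2-SVP and 37.2 kcal/mol at B3LYP-D3(BJ)/def2-SVP, differ by 8.0 kcal/mol; the class's median added gives a sum of 38.1 kcal/mol, 0.9 kcal/mol away: within the allowance. The 217 steps counted include this step.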